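`COc1cccc([C:4]#[N+:6][CH-:3]/[C:9](C)=[N:2]/C)c1`

A methoxyphenyl group sits on C4, a methyl group on C9, a second methyl group on N2 and one hydrogen on C3, as the drawing of the step shows: `COc1cccc([C:4]#[N+:6][CH-:3]/[C:9](C)=[N:2]/C)c1>>COc1cccc(-[c:4]2[n:2](C)[c:9](C)[cH:3][n:6]2)c1`.

As drawn, from left to right, this step is a ring closure of a C-imidoyl nitrile ylide to an imidazole.

What is the molecule on the left? It is an open chain of five heavy atoms between the benzene ring and the methyl group on N2. C4 is joined by a triple bond to N6, which bears the formal positive charge. N6 is bonded to C3, which bears the formal negative charge. C3 is bonded to C9, and C9 has a double bond to N2. On the benzene ring, the methoxy group stands meta to the carbon bonded to C4.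

What is the molecule on the right? It is a neutral imidazole with no formal charges. Its ring has five atoms. The ring runs from C4 through N2, C9, C3 and N6 back to C4.

Which bonds are new, and which are gone? One bond is new: C4-N2 forms and closes the ring. No link between two atoms is gone. The triple bond C4-N6 becomes a double bond. C9-N2 drops to a single bond. C3-C9 rises to a double bond.

What stands at the two ends of the new bond? In the product, N2 has three carbon neighbours: C4, C9 and its methyl carbon. C4 has N2, N6 and a carbon of the benzene ring as neighbours.

A reaction energy is the difference between the reactant and the product, each at its lowest located minimum; the comparison is of electronic energies in the gas phase; only the level of the energy changes: the geometries are those of B3LYP-D3(BJ)/def2-SVP.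

At B3LYP/def2-SVP this step's reaction energy is -58.6 kcal/mol; at B3LYP-D3(BJ)/def2-SVP it is -60.3 kcal/mol: a shift of -1.7 kcal/mol.

In this class, with 43 steps counted, the median shift is -2.1 kcal/mol and eight of ten fall between -2.8 kcal/mol and -0.8 kcal/mol; among those counted, this step lies inside that span.

On a further step of the class, the reaction energy at B3LYP-D3(BJ)/def2-SVP is estimated as the one at B3LYP/def2-SVP less 2.1 kcal/mol; the margin is 1.3 kcal/mol, as far as that span reaches from the median; the margin is on the shift between the two levels alone, not on how accurate either level is.

On this step: -58.6 kcal/mol less 2.1 kcal/mol gives -60.7 kcal/mol; the calculation at B3LYP-D3(BJ)/def2-SVP has -60.3 kcal/mol, 0.4 kcal/mol away, inside the margin.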